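Note to self, reading the drawing of the propyl member: `CCC[N+:6]([BH-:7](C)C)=[C:8](C)C>>CCC[N:6]([B:7](C)C)[CH:8](C)C`. The methoxymethyl member starts from `COC[N+:6]([BH-:7](C)C)=[C:8](C)C`. In both reactants B7 holds two methyl groups and H7, C8 holds two methyl groups, and N6 is double-bonded to C8 and single-bonded to B7, with a formal plus on N6 and a formal minus on B7. The hydrogen H7 moves from B7 over to C8: H7-C8 forms, B7-H7 breaks, and C8-N6 drops to a single bond.

The one thing varied is the group on N6. That atom is neither the one H7 leaves nor the one H7 arrives at; it stands next to both, so the group sits one atom away from B7 and from C8. In methoxymethyl an oxygen stands on the carbon attached to N6; in propyl a carbon stands there. What does that swap do to the height of the barrier, and in which direction? What happens around H7 in each transition state? Where does each reaction end?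

Energies need a convention: what follows is electronic energy at ωB97M-V/def2-TZVP on geometries from B3LYP-D3(BJ)/def2-SVP in the gas phase wherever nothing else is named, with each barrier counted from the reactant at its lowest located minimum. Now the barrier. Across the pair, from the methoxymethyl member to the propyl member the barrier in electronic energy above the reactant at its lowest located minimum at ωB97M-V/def2-TZVP//B3LYP-D3(BJ)/def2-SVP in the gas phase goes up by 1.5 kcal/mol, from 23.8 kcal/mol to 25.3 kcal/mol.

Next, the two transition states, one member beside the other. Charges are IAO charges and bond orders are Wiberg bond orders in the IAO basis, at B3LYP-D3(BJ)/def2-SVP. The group stands on N6, and C8 is bonded to N6. The bond to ask about next is H7-C8: how long is it in each member? Then B7-H7, on the other side of N6: how long is that one? And what charge sits on B7, on H7 and on C8? In the calculation, the two members are about the same in the H7-C8 distance, the B7-H7 distance, the charge on B7, the charge on H7 and the charge on C8, all at the transition state. Where on the path do these saddle points lie? The transition state is early in both members.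

Now the end of the step: `CCC[N:6]([B:7](C)C)[CH:8](C)C` for propyl and `COC[N:6]([B:7](C)C)[CH:8](C)C` for methoxymethyl, each with the former H7 on C8 and with B7 bonded to N6 and two methyl groups. Comparing the two, the reaction energy in electronic energy between the reactant and the product, each at its lowest located minimum at ωB97M-V/def2-TZVP//B3LYP-D3(BJ)/def2-SVP in the gas phase for the methoxymethyl member, -32.1 kcal/mol, is lower than that for the propyl member, -29.8 kcal/mol.

Going back to the geometries themselves, the barrier in electronic energy above the reactant at its lowest located minimum at B3LYP-D3(BJ)/def2-SVP in the gas phase for the methoxymethyl member, 23.9 kcal/mol, is lower than that for the propyl member, 25.4 kcal/mol.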